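The 2-furyl member: `C[N+:7]([B-:8](F)(F)[CH2:2][C:5](c1ccco1)=[CH2:6])=[CH2:1]>>C[N:7]([B:8](F)F)[CH2:1][CH2:6][C:5](c1ccco1)=[CH2:2]`
The 3,5-difluorophenyl member: `C[N+:7]([B-:8](F)(F)[CH2:2][C:5](c1cc(F)cc(F)c1)=[CH2:6])=[CH2:1]>>C[N:7]([B:8](F)F)[CH2:1][CH2:6][C:5](c1cc(F)cc(F)c1)=[CH2:2]`

Read from left to right, both reactions drawn here are of one class: each is a transfer of the allyl group from boron to the imine carbon within the adduct of an allylborane with an imine, over a ring of six, giving an aminoborane.

Same in both: the reacting skeleton. Each reactant has a nitrogen, N7, with a methyl group, a double bond to the methylene carbon C1, and a bond to boron, so N7 carries the formal plus charge. Boron, B8, holds two fluorines and the allyl chain and carries the formal minus charge. The chain runs from the methylene C2 to C5, and C5 has a double bond to the terminal methylene C6. The ring of the transfer passes through C1, N7, B8, C2, C5 and C6.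

In both members C6-C1 forms and C2-B8 breaks. C6-C5 drops to a single bond, C5-C2 rises to a double bond, and N7-C1 drops to a single bond.

The one group changed is the one on C5. In the 2-furyl member it is a furan ring, bound through the carbon next to its oxygen. In the 3,5-difluorophenyl member it is a benzene ring with fluorines on the two meta positions. C5 is at neither end of the bond that forms or the bond that breaks; it is directly bonded to both C6 and C2, so the group sits next to those two atoms.

Each product is a neutral aminoborane. N7 carries its methyl group, the difluoroboryl group at B8, and C1; C1 is joined to C6, C6 to C5, and C5 holds the varied group and the terminal methylene C2.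

Either member's barrier starts from the reactant at its lowest located minimum; which barrier is the lower is said only for gaps over 1.0 kcal/mol; the level and the medium stay the same throughout: B3LYP-D3(BJ)/def2-SVP, in the gas phase; no structure is optimised anew for the other kind of energy: geometries and harmonic frequencies are those of B3LYP-D3(BJ)/def2-SVP; for the free energies every molecule counts as an ideal gas at 1 atm and 298.15 K.

The 2-furyl member's barrier stands at 3.3 kcal/mol and the 3,5-difluorophenyl member's at 5.2 kcal/mol in electronic energy; the 2-furyl member's is the lower by 1.9 kcal/mol.

In free energy one finds a barrier of 4.9 kcal/mol for the 2-furyl member and of 6.7 kcal/mol for the 3,5-difluorophenyl member: the two lie 1.8 kcal/mol apart, and the 2-furyl member has the lower barrier.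

Going from electronic energy to free energy, the barrier of the 2-furyl member moves by +1.6 kcal/mol, that of the 3,5-difluorophenyl member by +1.5 kcal/mol; taken as the 3,5-difluorophenyl member's barrier less the 2-furyl member's, the gap is +1.9 kcal/mol in electronic energy and +1.8 kcal/mol in free energy, a move of 0.1 kcal/mol.

Over 182 counted pairs, made of 134 reactions of this class, barriers move by 1.6 kcal/mol in the median, gaps by 0.3 kcal/mol, each taken without its sign; in eight of ten pairs the gap moves by 0.6 kcal/mol at most; of the 117 pairs with a called gap in electronic energy the order is the same in free energy for 106, the other way round for none and too close to call for 11; this pair is one of those counted.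

When a further pair of the class is taken up, the gap in electronic energy stands for the gap in free energy, give or take 0.6 kcal/mol in eight cases of ten; a barrier by itself moves by 1.6 kcal/mol in the median, at least twice as far as a gap (0.3 kcal/mol); these numbers leave aside how near the harmonic treatment comes to the truth.

This pair's own move of the gap, 0.1 kcal/mol, lies within the 0.6 kcal/mol that covers eight cases of ten; the 2-furyl member has the lower barrier in electronic energy and in free energy alike: the order holds.

How often such an estimate holds was counted on some computed cases of the class; for further cases it may hold less often.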